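Look at what sits around the sulfur before anything moves: `C[C@H:1]1[C:5](c2cccc([N+](=O)[O-])c2)=[CH:4][CH2:9][S:6]1(=O)=O>>C/[CH:1]=[C:5](/c1cccc([N+](=O)[O-])c1)[CH:4]=[CH2:9].O=[S:6]=O`. C1 is bonded to S6 and carries a methyl group. C5, its neighbour in the ring, carries a nitrophenyl group and is double-bonded to C4. C9 is a plain methylene between C4 and S6. The ring of the reactant has five atoms. Across the arrow, C1-S6 and C9-S6 break, C5-C4 drops to a single bond, and C1-C5 and C4-C9 each rise to a double bond.

The step drawn here, read from left to right, is a cheletropic loss of sulfur dioxide from a 3-sulfolene to a diene.

The forecaster reasoned that the methyl group on C1 should steady any charge or radical character building there and trim the barrier. The nitrophenyl group on C5 was expected to conjugate with the new diene and offer some help. The forecaster argued that the stability of sulfur dioxide and the gain of entropy should ease the climb. The forecaster reasoned that the step should still cost energy because two strong carbon-sulfur bonds would go and only pi bonds would come back. The conjugated diene was expected to pay part of that back.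

Now for a number on the climb: barriers are counted from the reactant at its lowest located minimum; unless something else is named they are given in electronic energy, in the gas phase, at ωB97M-V/def2-TZVP//B3LYP-D3(BJ)/def2-SVP. The calculation finds a barrier of 36.9 kcal/mol in electronic energy above the reactant at its lowest located minimum at ωB97M-V/def2-TZVP//B3LYP-D3(BJ)/def2-SVP in the gas phase. The blind forecast of 35.0 kcal/mol for the barrier in electronic energy above the reactant at its lowest located minimum at ωB97M-V/def2-TZVP//B3LYP-D3(BJ)/def2-SVP in the gas phase came out 1.9 kcal/mol too low, which counts as a hit.

The same saddle point can be quoted in other kinds of energy. Zero-point energy comes in first, for a barrier of 34.8 kcal/mol in electronic energy with zero-point energy above the reactant at its lowest located minimum at ωB97M-V/def2-TZVP//B3LYP-D3(BJ)/def2-SVP in the gas phase. Enthalpy comes next, with a barrier of 35.2 kcal/mol in enthalpy above the reactant at its lowest located minimum at ωB97M-V/def2-TZVP//B3LYP-D3(BJ)/def2-SVP in the gas phase. Free energy then shows a barrier of 34.2 kcal/mol in free energy (harmonic, 1 atm) above the reactant at its lowest located minimum at ωB97M-V/def2-TZVP//B3LYP-D3(BJ)/def2-SVP in the gas phase. Switching the standard state gives a barrier of 34.2 kcal/mol in free energy (harmonic, 1 M) above the reactant at its lowest located minimum at ωB97M-V/def2-TZVP//B3LYP-D3(BJ)/def2-SVP in the gas phase.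

The treatment of low modes after Grimme gives each vibration an entropy between that of a harmonic oscillator and that of a free rotor, the softer the vibration the closer to the rotor, while zero-point energy and enthalpy stay harmonic. That treatment yields a barrier of 34.3 kcal/mol in free energy (low modes after Grimme, 1 atm) above the reactant at its lowest located minimum at ωB97M-V/def2-TZVP//B3LYP-D3(BJ)/def2-SVP in the gas phase. At the other standard state it yields a barrier of 34.3 kcal/mol in free energy (low modes after Grimme, 1 M) above the reactant at its lowest located minimum at ωB97M-V/def2-TZVP//B3LYP-D3(BJ)/def2-SVP in the gas phase.

Now the same geometries, scored by other methods. With the saddle point and the minima on both sides kept as optimised at B3LYP-D3(BJ)/def2-SVP, the barrier in electronic energy above the reactant at its lowest located minimum in the gas phase comes to 23.2 kcal/mol at B3LYP-D3(BJ)/def2-SVP, 32.6 kcal/mol at ωB97X-D/6-311+G(d,p), 32.2 kcal/mol at ωB97X-D/def2-SVP and 36.9 kcal/mol at ωB97M-V/def2-TZVP. Two of those steps are worth writing down on their own. For the first, in electronic energy in the gas phase, the change from B3LYP-D3(BJ)/def2-SVP to ωB97X-D/def2-SVP//B3LYP-D3(BJ)/def2-SVP raises the barrier, counted from the reactant at its lowest located minimum, by 9.0 kcal/mol. For the second, in electronic energy in the gas phase, the change from B3LYP-D3(BJ)/def2-SVP to ωB97X-D/6-311+G(d,p)//B3LYP-D3(BJ)/def2-SVP raises the barrier, counted from the reactant at its lowest located minimum, by 9.5 kcal/mol.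

Solvent comes last. Going from the gas phase to a conductor-like polarizable continuum model of toluene at B3LYP-D3(BJ)/def2-SVP, in electronic energy, raises the barrier, counted from the reactant at its lowest located minimum, by 1.2 kcal/mol. Next, going from the gas phase to a conductor-like polarizable continuum model of acetonitrile at B3LYP-D3(BJ)/def2-SVP, in electronic energy, raises the barrier, counted from the reactant at its lowest located minimum, by 2.1 kcal/mol. Finally, going from the gas phase to the SMD (solvation model based on density) continuum model of acetonitrile at B3LYP-D3(BJ)/def2-SVP, in electronic energy, raises the barrier, counted from the reactant at its lowest located minimum, by 2.1 kcal/mol.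

That leaves the question of where the step leads. The step shows a reaction energy in electronic energy between the minima at the two ends of the path at ωB97M-V/def2-TZVP//B3LYP-D3(BJ)/def2-SVP in the gas phase that comes to 14.5 kcal/mol. It also has a reaction energy in electronic energy between the minima at the two ends of the path at B3LYP-D3(BJ)/def2-SVP in the gas phase that comes to 2.5 kcal/mol. Finally it has a reaction energy in electronic energy between the separate, relaxed molecules of the two sides at ωB97M-V/def2-TZVP//B3LYP-D3(BJ)/def2-SVP in the gas phase that comes to 18.6 kcal/mol. The blind forecast of 6.0 kcal/mol for the reaction energy in electronic energy between the separate, relaxed molecules of the two sides at ωB97M-V/def2-TZVP//B3LYP-D3(BJ)/def2-SVP in the gas phase came out 12.6 kcal/mol too low.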